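Begin at the reactant end of the path, before any bond has started to change. The reaction as drawn is `Fc1cc(F)cc([C:10]([CH:1]=[C:8]=[O:9])=[O:2])c1.CO[C:7]#[CH:3]>>CO[c:7]1[o:2][c:10](-c2cc(F)cc(F)c2)[cH:1][c:8](=[O:9])[cH:3]1`. The step drawn here, read from left to right, is a [4+2] cycloaddition of an alpha-oxoketene with an alkyne to a 4H-pyran-4-one.

On the left stand two separate molecules, the alpha-oxoketene `[O:9]=[C:8]=[CH:1][C:10](=[O:2])c1cc(F)cc(F)c1` and the alkyne `C#COC`; on the right stands one, `CO[c:7]1[cH:3][c:8](=[O:9])[cH:1][c:10](-c2cc(F)cc(F)c2)[o:2]1`. Take the alpha-oxoketene atom by atom. C10 is a ketone carbon: it holds O2 by a double bond, and it carries the aryl group, a phenyl ring with two fluorines, each meta to the point of attachment. Also on C10 is C1, which carries one hydrogen beside its two carbon neighbours. C1 is joined by a double bond to C8, and C8 by a double bond to O9, so C1, C8 and O9 make up the ketene unit. C8 carries no hydrogen and no other group.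

Turn to the alkyne. C7 and C3 are joined by a triple bond. C7 carries a methoxy group through its oxygen, and C3 carries one hydrogen, so C3 is the open end of the alkyne.

Four atoms of the alpha-oxoketene, O2, C10, C1 and C8, meet two atoms of the alkyne, C7 and C3. Two bonds form: O2-C7 joins the ketone oxygen to the carbon with the methoxy group, and C8-C3 joins the ketene carbon to the open end of the alkyne. The remaining changes are changes of bond order. O2-C10 drops to a single bond, C10-C1 rises to a double bond, C1-C8 drops to a single bond, and C7-C3 drops to a double bond. No atom leaves and no hydrogen moves.

The product is a six-membered ring with one oxygen in it. Going round, it reads O2, C7, C3, C8, C1, C10 and back to O2. O2, once the ketone oxygen, is now the ring oxygen between C7 and C10. C7 keeps its methoxy group, C10 keeps the aryl group, C1 and C3 each keep their hydrogen, and C8, between C1 and C3, keeps O9 as the carbonyl oxygen of the ring.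

Counted from the complex of the two partners, the energies are electronic, at B3LYP-D3(BJ)/def2-SVP in the gas phase; how far a bond has come is measured by the share made of its change in Wiberg bond order from end to end of the path. 9.1 kcal/mol up to the saddle point, -67.9 kcal/mol from end to end of the path. At the saddle point O2-C7 measures 2.66 Å (bond order 0.02) and C8-C3 measures 2.14 Å (bond order 0.28). The 102 steps of its class, computed alike, have a median of 24% for how far the two forming bonds have come at the saddle point, and eight of ten lie between 15% and 27%; here it is 14% on the mean: this step lies at the lower edge of that span, within a point of its end. Up to a reaction energy of -58.8 kcal/mol, their median, these steps make up the more downhill half, with saddle points at a median of 21%; the other half at 26%: in this class the bonds have come less far at the saddle points of the more downhill steps; this step is of the more downhill half. The 116 classes computed alike, cut in three by their median reaction energies: in the most downhill third (-107.7 kcal/mol to -31.9 kcal/mol) the classes' saddle points lie at a median of 27%, in the middle third at 40%, in the third at the uphill end (-6.0 kcal/mol to +37.8 kcal/mol) at 51%; this step's class, at -58.8 kcal/mol, is of the first third; for related steps textbooks know this direction, the more downhill the earlier the saddle point, as the Hammond postulate. Of every 100 steps of this step's class 0 have the bond in O2-C7's place further along at the saddle point, 81 the one in C8-C3's place, and in 19 the two are level or no call can be made; in this step C8-C3 is the further along. Within 9 points of the median of this step's class: there lie eight of ten or more of its steps, and so much a next step of the class has to allow for; less far the more downhill that next step is.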